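`C[S@+:7]([CH2-:4])[CH2:2][CH:1](c1ccco1)c1ccco1`

Begin with the ring of five reacting atoms, C1, C2, S7, C4 and H1, and read it off the step as drawn: `C[S@+:7]([CH2-:4])[CH2:2][CH:1](c1ccco1)c1ccco1>>C[S:7][CH3:4].c1coc([C:1](c2ccco2)=[CH2:2])c1`. As drawn, from left to right, this step is an alpha',beta elimination of a free sulfonium ylide over five centres, the ylide carbon taking the beta hydrogen, giving an alkene and a sulfide.

What stands on the left? A single molecule, `[CH2-:4][S@@+:7](C)[CH2:2][CH:1](c1ccco1)c1ccco1`, and it carries two formal charges: plus on S7, minus on C4, the methylene carbon attached to S7. S7 also bears a methyl group and C2, and the drawing specifies its configuration, with three different carbon groups around it. C2 is a methylene carbon that links S7 to C1. What sits on C1? Two furan rings, each attached through the carbon next to its oxygen, and H1, the one hydrogen there. With two identical rings on it, C1 is no stereocentre.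

And on the right? Two molecules. One is `C[S:7][CH3:4]`, dimethyl sulfide, and C4 is one of its two methyl carbons. The other is `[CH2:2]=[C:1](c1ccco1)c1ccco1`, the alkene, with C2 as its methylene end.

Which bond is new? H1-C4 forms. Which are gone? H1-C1 breaks, and C2-S7 breaks. C1-C2 rises to a double bond. What about the formal charges? Both products are neutral, and S7 in the sulfide is no stereocentre.

The class is one in which one molecule becomes two; the level is B3LYP-D3(BJ)/def2-SVP in the gas phase, for geometries and harmonic frequencies too; a reaction energy here is the product side's energy less the reactant side's, taken between the separate, relaxed molecules of the two sides; 298.15 K, every species an ideal gas at 1 atm. In electronic energy the reaction energy is -40.3 kcal/mol, in free energy -52.2 kcal/mol: this step's correction comes to -11.9 kcal/mol. By itself the entropy term is -11.2 kcal/mol: each of the two products has translation and rotation of its own, where the one reactant had a single share; zero-point energy and thermal enthalpy make up the other -0.7 kcal/mol of the correction. Class aside, over 8,144 computed steps in which one molecule becomes two, none larger than 24 non-hydrogen atoms, the correction has a median of -15.1 kcal/mol, and four in five lie between -17.1 kcal/mol and -13.3 kcal/mol; a step of an unknown class can go by this: take 15.1 kcal/mol off its electronic reaction energy, give or take 2.0 kcal/mol. That margin comes from the steps counted, most of which lose a small molecule, and does not hold for every class: many steps that split a molecule take off about 18 kcal/mol. In this class by itself 50 steps are counted: a median correction of -12.9 kcal/mol, with four in five from -13.6 kcal/mol to -11.8 kcal/mol; this step's own correction lies inside that range. The reaction energy in free energy of a further step of this class is estimated by its electronic reaction energy less 12.9 kcal/mol, the margin being 1.1 kcal/mol, as far as that range reaches from the median; both margins are on the correction between the two kinds of energy, neither on the level's own error. This step by the coarser rule: -55.4 kcal/mol, against -52.2 kcal/mol from the calculation, a gap of 3.2 kcal/mol, outside that rule's margin of 2.0 kcal/mol. The class's rule on this step: -40.3 kcal/mol less 12.9 kcal/mol gives -53.2 kcal/mol, 1.0 kcal/mol from the computed -52.2 kcal/mol, inside the class's margin of 1.1 kcal/mol; on this step the class's rule is the closer of the two.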